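`COc1ccc([C:2](C)(C)[C:7](=[O:6])[N-:3][Cl:1])cc1`

Can a carbon move from C7 to N3 and a chloride leave in a single passage, or must the path stop somewhere on the way? Start with the drawing: `COc1ccc([C:2](C)(C)[C:7](=[O:6])[N-:3][Cl:1])cc1>>COc1ccc([C:2](C)(C)[N:3]=[C:7]=[O:6])cc1.[Cl-:1]`. The step drawn here, read from left to right, is a Hofmann rearrangement of an N-haloamide anion to an isocyanate and a halide ion.

Read the left side closely. C2 carries two methyl groups and an aryl ring with a methoxy group, and it is bonded to the carbonyl carbon C7. N3 carries the formal negative charge and the chlorine. Across the arrow, C2-N3 forms, while C2-C7 and N3-Cl1 break. C7-N3 gains double-bond character. Three things have to be known: whether an intermediate interrupts this, how far each bond has moved at the saddle point, and what the passage costs.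

On the opening question, the path has a single stage. What, then, does the saddle point look like? The optimised structure has 2.28 Å for C2-N3 and 1.81 Å for C2-C7 and 2.35 Å for N3-Cl1 at the transition state. Distances alone leave open how far each bond has come. For that question, bond orders are Wiberg bond orders in the IAO basis and charges are IAO charges, at B3LYP-D3(BJ)/ma-def2-SVP (with p functions on hydrogen). C2-N3 stands at 16% of its change in bond order at the transition state, C2-C7 stands at 40% of its change in bond order, and N3-Cl1 stands at 58% of its change in bond order. Which changes come in which sequence? Along the path C2-N3 lags behind N3-Cl1, and along the path C2-C7 changes before C2-N3.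

Does the chlorine really take up the charge on its way out? The calculation has Cl1 with a charge of -0.15 e at the reactant end of the path and Cl1 with a charge of -0.65 e at the transition state. Where between reactant and product does this structure lie? This is an early transition state, and the three forming and breaking bonds have made 38% of their change in bond order on average at the transition state.

Now for the height of the climb. The setting, unless another is named: electronic energy, ωB97M-V/def2-TZVP//B3LYP-D3(BJ)/ma-def2-SVP (with p functions on hydrogen), a conductor-like polarizable continuum model of water, with a barrier measured from the minimum at the reactant end of the path; the geometries were optimised in that medium too. How firm is that height when the functional is changed? Level after level on the same structures (the saddle point and the minima on both sides, from B3LYP-D3(BJ)/ma-def2-SVP (with p functions on hydrogen)), the barrier in electronic energy above the minimum at the reactant end of the path in a conductor-like polarizable continuum model of water reads 11.5 kcal/mol at B3LYP-D3(BJ)/ma-def2-SVP (with p functions on hydrogen), 12.8 kcal/mol at B3LYP-D3(BJ)/def2-TZVP, 20.7 kcal/mol at M06-2X/def2-TZVP, 17.5 kcal/mol at PBE0-D3(BJ)/def2-TZVP and 20.8 kcal/mol at ωB97M-V/def2-TZVP. And where does the step end? The path closes with a -41.2 kcal/mol reaction energy at ωB97M-V/def2-TZVP//B3LYP-D3(BJ)/ma-def2-SVP (with p functions on hydrogen) in a conductor-like polarizable continuum model of water, in electronic energy, between the minima at the two ends of the path.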